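`C/[N+:7]([CH2-:2])=[CH:5]\C.c1cncc(C[C:6]#[CH:4])c1`

Five atoms make up the ring in which the bonds change: C2, N7, C5, C6 and C4. The reaction as drawn is `C/[N+:7]([CH2-:2])=[CH:5]\C.c1cncc(C[C:6]#[CH:4])c1>>C[N:7]1[CH2:2][CH:4]=[C:6](Cc2cccnc2)[C@@H:5]1C`. The step drawn here, read from left to right, is a 1,3-dipolar cycloaddition of an azomethine ylide to an alkyne.

In the left-hand partner `[CH2-:2]/[N+:7](C)=[CH:5]/C`, N7 carries a formal positive charge and a methyl group, C2 is a methylene end with a formal negative charge, and C5 is joined to N7 by a double bond and bears a methyl group of its own. In `[CH:4]#[C:6]Cc1cccnc1`, C6 and C4 are the two carbons of the triple bond: C4 is the terminal carbon, with its hydrogen, and C6 bears the methylene group that links the alkyne to the pyridine ring. The ring closes through C5-C6 and C2-C4, the two bonds that form. N7 stays bonded to C2 and to C5. On the right-hand side, `C[C@H:5]1[C:6](Cc2cccnc2)=[CH:4][CH2:2][N:7]1C`, C5-N7 drops to a single bond, C6-C4 is a double bond where the left-hand side has a triple bond, and C5 is a stereocentre bearing its methyl group. The right-hand structure carries no formal charge on N7 or C2.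

The drawing leaves three matters open: the height of the path, the place of the transition state on it, and the progress of the forming bonds there. For these, energies are given in electronic energy at B3LYP-D3(BJ)/def2-SVP in the gas phase and a barrier is counted from the complex of the two partners, unless something else is named. Charges are IAO charges and bond orders are Wiberg bond orders in the IAO basis.

The distances to watch from the reactant end are C5-C6 and C2-C4. Once 1% of the stretch of the path in which the bonds change lies behind, the electronic energy at B3LYP-D3(BJ)/def2-SVP in the gas phase has come to 1.2 kcal/mol above the complex of the two partners; C5-C6 measures 2.83 Å (bond order 0.07), C2-C4 measures 2.78 Å (0.08). Where does the transition state lie on this stretch? The transition state is reached at 21% of the stretch of the path in which the bonds change. How high does it stand above the complex of the two partners? The calculation gives a 2.2 kcal/mol barrier at B3LYP-D3(BJ)/def2-SVP in the gas phase, in electronic energy, above the complex of the two partners, and beside it stands a 3.2 kcal/mol barrier at ωB97M-V/def2-TZVP//B3LYP-D3(BJ)/def2-SVP in the gas phase, in electronic energy, above the complex of the two partners. How far have the two forming bonds come at the transition state? The two forming bonds have made 16% of their change in bond order at the transition state, on average: by that measure (under 40% early, over 60% late) it is early; where it lies on the way, in per cent of the stretch, is another measure. The path runs in one stage.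

The next look goes to C5-C6 and C2-C4 once more. Once 51% of the stretch of the path in which the bonds change lies behind, the electronic energy at B3LYP-D3(BJ)/def2-SVP in the gas phase has come to 7.4 kcal/mol below the complex of the two partners; C5-C6 measures 2.28 Å (bond order 0.48), C2-C4 measures 2.13 Å (0.56). The path goes on beyond the point at 51% of that stretch: the energy there is still 70.0 kcal/mol above the minimum at the product end of the path. The step as drawn has a -77.4 kcal/mol reaction energy at B3LYP-D3(BJ)/def2-SVP in the gas phase, in electronic energy, between the minima at the two ends of the path.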